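What barrier does this step have at each of several levels of theory, and how far does each level stand from the level of the geometry?

The step as drawn is `c1ccc([N+:8](=[CH2:5])[O-:1])cc1.CO[CH:9]=[CH2:3]>>CO[C@H:9]1[O:1][N:8](c2ccccc2)[CH2:5][CH2:3]1`. On the left, N8 bears the phenyl ring and a formal positive charge, O1 bears a formal negative charge, and C5 is a methylene end double-bonded to N8. In the partner, C9 bears the methoxy group and is double-bonded to C3, a methylene end. Two bonds must form, C5-C3 and O1-C9. C5-N8 drops to a single bond, and so does C3-C9. The product holds a five-membered ring of O1, N8, C5, C3 and C9, with the phenyl ring still on N8 and the methoxy group still on C9. The step drawn here, read from left to right, is a 1,3-dipolar cycloaddition of a nitrone to an alkene.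

The saddle point and the minima on both sides were optimised at B3LYP-D3(BJ)/def2-SVP, and every other level is a single point on those geometries. At the saddle point the reacting atoms form a ring of five atoms, and the transition state is endo. How high is the barrier at the geometry's own level? What do the other levels give?

Here the level is B3LYP-D3(BJ)/def2-SVP in the gas phase, energies are told in electronic energy and a barrier is measured from the separated molecules, save where something else is named. The calculation gives a barrier that comes to 2.0 kcal/mol above the separated molecules, in electronic energy at B3LYP-D3(BJ)/def2-SVP in the gas phase. The first single point yields a barrier that comes to 7.0 kcal/mol above the separated molecules, in electronic energy at B3LYP-D3(BJ)/def2-TZVP//B3LYP-D3(BJ)/def2-SVP in the gas phase. The next one brings a barrier that comes to 5.6 kcal/mol above the separated molecules, in electronic energy at PBE0-D3(BJ)/def2-TZVP//B3LYP-D3(BJ)/def2-SVP in the gas phase. A third single point returns a barrier that comes to 5.2 kcal/mol above the separated molecules, in electronic energy at M06-2X/6-31G(d)//B3LYP-D3(BJ)/def2-SVP in the gas phase. The fourth comes out with a barrier that comes to 7.6 kcal/mol above the separated molecules, in electronic energy at M06-2X/6-311+G(d,p)//B3LYP-D3(BJ)/def2-SVP in the gas phase. The fifth arrives at a barrier that comes to 8.4 kcal/mol above the separated molecules, in electronic energy at ωB97X-D/6-311+G(d,p)//B3LYP-D3(BJ)/def2-SVP in the gas phase.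

Now the reaction energies, in the same order of levels. The geometry's own level has a -41.1 kcal/mol reaction energy between the separate, relaxed molecules of the two sides, in electronic energy at B3LYP-D3(BJ)/def2-SVP in the gas phase. The single points start with a -33.1 kcal/mol reaction energy between the separate, relaxed molecules of the two sides, in electronic energy at B3LYP-D3(BJ)/def2-TZVP//B3LYP-D3(BJ)/def2-SVP in the gas phase. Next stands a -42.5 kcal/mol reaction energy between the separate, relaxed molecules of the two sides, in electronic energy at PBE0-D3(BJ)/def2-TZVP//B3LYP-D3(BJ)/def2-SVP in the gas phase. Then comes a -49.9 kcal/mol reaction energy between the separate, relaxed molecules of the two sides, in electronic energy at M06-2X/6-31G(d)//B3LYP-D3(BJ)/def2-SVP in the gas phase. The fourth single point yields a -44.1 kcal/mol reaction energy between the separate, relaxed molecules of the two sides, in electronic energy at M06-2X/6-311+G(d,p)//B3LYP-D3(BJ)/def2-SVP in the gas phase. The fifth gives a -41.5 kcal/mol reaction energy between the separate, relaxed molecules of the two sides, in electronic energy at ωB97X-D/6-311+G(d,p)//B3LYP-D3(BJ)/def2-SVP in the gas phase.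

How far does each barrier stand from that of the geometry's own level? Starting with the first single point, in electronic energy in the gas phase, the change from B3LYP-D3(BJ)/def2-SVP to B3LYP-D3(BJ)/def2-TZVP//B3LYP-D3(BJ)/def2-SVP raises the barrier, counted from the separated molecules, by 5.0 kcal/mol. For the second, in electronic energy in the gas phase, the change from B3LYP-D3(BJ)/def2-SVP to PBE0-D3(BJ)/def2-TZVP//B3LYP-D3(BJ)/def2-SVP raises the barrier, counted from the separated molecules, by 3.6 kcal/mol. For the third, in electronic energy in the gas phase, the change from B3LYP-D3(BJ)/def2-SVP to M06-2X/6-31G(d)//B3LYP-D3(BJ)/def2-SVP raises the barrier, counted from the separated molecules, by 3.2 kcal/mol. For the fourth, in electronic energy in the gas phase, the change from B3LYP-D3(BJ)/def2-SVP to M06-2X/6-311+G(d,p)//B3LYP-D3(BJ)/def2-SVP raises the barrier, counted from the separated molecules, by 5.6 kcal/mol. For the fifth, in electronic energy in the gas phase, the change from B3LYP-D3(BJ)/def2-SVP to ωB97X-D/6-311+G(d,p)//B3LYP-D3(BJ)/def2-SVP raises the barrier, counted from the separated molecules, by 6.4 kcal/mol.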